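`Clc1cccc(-c2cccc[c:7]2[N+:1]#[C-:2])c1`

Two bonds to track: C7-C2 has to be made and C7-N1 has to be broken, in `Clc1cccc(-c2cccc[c:7]2[N+:1]#[C-:2])c1>>Clc1cccc(-c2cccc[c:7]2[C:2]#[N:1])c1`. As drawn, from left to right, this step is a rearrangement of an isocyanide to a nitrile.

Start with the reactant. It is a biphenyl: two six-membered benzene rings joined by one single bond between ring carbons. One ring carries chlorine, on the carbon meta to that link. The other ring carries the reacting group on C7, the carbon ortho to the link. Every labelled atom belongs to this second ring or to its substituent; the chlorine-bearing ring has none.

Note for later: C7 is a ring carbon with no hydrogen on it. Its three neighbours are two ring carbons and N1. One of those ring carbons holds the other ring, and the other one bears a hydrogen.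

The group on C7 is the isocyano group, and the connectivity is what I need to get straight. C7 is bonded to N1, N1 is triple-bonded to C2, and C2 is the terminal atom, with nothing else on it. Formal charges as drawn: plus on N1, minus on C2, with the molecule neutral as a whole.

The link between N1 and C2 is drawn as a triple bond on both sides of the arrow, which leaves C7 as the atom that changes partner. The ring bonds, the bond between the rings and the carbon-chlorine bond are drawn the same in reactant and product. No atom comes in or leaves, and the two structures are isomers.

In the product, C7-C2 is the new bond and C7-N1 is lost: C7 now bears C2, N1 is the terminal atom of a cyano group, and neither atom carries a formal charge.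

Both barriers count from the reactant at its lowest located minimum, at B3LYP-D3(BJ)/def2-SVP, with geometries and harmonic frequencies of that level, as an ideal gas at 298.15 K and 1 atm; in this class one molecule passes through the saddle point. The Gibbs free energy of activation is the electronic barrier plus the changes in zero-point energy and thermal enthalpy, plus the entropy term, which is minus the temperature times the change in entropy. A correction of -1.4 kcal/mol leads from 42.2 kcal/mol in electronic energy to 40.8 kcal/mol in free energy. Over 192 counted reactions of the class: a median of -1.5 kcal/mol, -1.9 kcal/mol to -1.3 kcal/mol for four in five; here it lies inside that range. A margin of 0.4 kcal/mol around the electronic barrier less 1.5 kcal/mol took in at least four in five of these reactions: keep it for a further reaction. For this reaction the median correction gives 40.7 kcal/mol, the computed barrier 40.8 kcal/mol: a gap of 0.1 kcal/mol, inside the margin.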